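`Clc1ccc([N:1]=[N+:6]=[N-:3])cc1.C[C:2]#[C:8]Br>>C[c:2]1[n:1](-c2ccc(Cl)cc2)[n:6][n:3][c:8]1Br`

`CC(C)(C)[N:1]=[N+:6]=[N-:3].C[C:2]#[C:8]Br>>CC(C)(C)[n:1]1[n:6][n:3][c:8](Br)[c:2]1C`

The two reactions shown share their class: either one, taken from left to right as drawn, is a 1,3-dipolar cycloaddition of an azide to an alkyne.

Same in both: the alkyne on the left, with a methyl group on C2 and bromine on C8, and the azide chain N1, N6, N3. In the 4-chlorophenyl member and in the tert-butyl member alike, the left-hand side is two separate molecules, that azide and that alkyne, and the right-hand side is one molecule with a ring of five atoms, running N1, N6, N3, C8, C2 and back to N1. Two bonds are new on the right: N1-C2 forms and N3-C8 forms. No connection between labelled atoms is gone. What goes is the drawn C2-C8 triple bond, with a ring bond between those atoms on the right, and the drawn N1-N6 double bond, also a ring bond on the right; N6-N3 becomes a bond of that aromatic ring as well, but stays double in its Kekulé form. The plus on N6 and the minus on N3 are gone too: the product is drawn with no formal charges.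

The one group changed is the group on N1: a 4-chlorophenyl group in the 4-chlorophenyl member, a tert-butyl group in the tert-butyl member. N1 is an atom whose bonds change, so on each side the group sits directly on such an atom. On the left that atom is the end of the azide chain; on the right it is a ring nitrogen bonded to N6 and C2. In the 4-chlorophenyl group, the chlorine is on the ring carbon opposite the one bonded to N1.

A difference of 1.0 kcal/mol or less is too close to call; above that, the lower reaction energy is the more negative or less positive one; right-hand side less left-hand side, taken between the separate, relaxed molecules of the two sides: that is either member's reaction energy; only the medium changes; the reaction energies stay electronic and at B3LYP-D3(BJ)/def2-SVP; reactants and products keep their gas-phase structures, and the solvent model is applied to these in a single-point calculation.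

For the reaction energy in the gas phase the calculation returns -72.3 kcal/mol for the 4-chlorophenyl member and -73.6 kcal/mol for the tert-butyl member; the tert-butyl member's reaction energy is the lower of the two, by 1.3 kcal/mol.

The 4-chlorophenyl member has a reaction energy of -73.4 kcal/mol in a conductor-like polarizable continuum model of toluene, the tert-butyl member one of -74.8 kcal/mol, so that the tert-butyl member lies 1.4 kcal/mol lower.

On paper, the tert-butyl member's reaction forwards and the 4-chlorophenyl member's backwards add up to an exchange, whose energy is the tert-butyl member's reaction energy less the 4-chlorophenyl member's.

On going from the gas phase to the conductor-like model of toluene the reaction energy of the 4-chlorophenyl member shifts by -1.1 kcal/mol, the one of the tert-butyl member by -1.2 kcal/mol; the difference was -1.3 kcal/mol and becomes -1.4 kcal/mol: a change of 0.1 kcal/mol.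

Within the class (420 counted pairs from 327 reactions), this change of medium shifts a reaction energy by 0.6 kcal/mol and the difference within a pair by 0.2 kcal/mol, median sizes; in eight pairs out of ten the difference changes by at most 0.6 kcal/mol; a lower member can be named in the gas phase in 264 pairs: in the conductor-like model of toluene the same member is lower in 237, the other in none, and the call is too close in 27; that count includes this pair.

If a further pair from the class is to be judged, estimate the difference in the conductor-like model of toluene by the one in the gas phase; eight times out of ten the two lie within 0.6 kcal/mol; the lower member stays the lower in 237 of 264 pairs that can be ranked; one reaction energy alone shifts by 0.6 kcal/mol in the median, at least double the 0.2 kcal/mol of a difference; whether the continuum model is right in itself, these counts do not say.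

Held against that rule, this pair's difference changes by 0.1 kcal/mol, within the rule's 0.6 kcal/mol; the ranking is the same both times: the tert-butyl member lies lower in the gas phase and in the conductor-like model of toluene.

How often such an estimate holds was counted on some computed cases of the class; for further cases it may hold less often.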